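`C[C:7](C)=[N+:8](C1CC1)[BH3-:5]>>C[CH:7](C)[N:8](C1CC1)[BH2:5]`

`C[C:7](C)=[N+:8](c1ccc(Br)cc1)[BH3-:5]>>C[CH:7](C)[N:8](c1ccc(Br)cc1)[BH2:5]`

Each of the two reactions drawn here, read from left to right, is a hydride shift from boron to carbon in the Lewis adduct of a borane and an imine.

The single change between the two structures is the group on N8: a cyclopropyl ring in the cyclopropyl member and a 4-bromophenyl ring in the 4-bromophenyl member. The cyclopropyl ring has three carbon atoms and the phenyl ring six, with the bromine para to the ring carbon that bears nitrogen. In each reactant, N8 carries a formal positive charge and B5 a formal negative charge. Besides the varied group, N8 is bonded to B5, which bears three hydrogens, H5 among them, and by a double bond to C7, which bears two methyl groups. In both reactions the H5-C7 bond forms and the B5-H5 bond breaks, while the C7-N8 bond drops to a single bond. The varied group is thus attached directly to N8, the atom bonded to both C7 and B5, and so stands next to each atom that gains or loses a bond to H5. Each product is a neutral aminoborane: N8 bears the varied group, an isopropyl group built on C7 and H5, and a B5 unit with two hydrogens.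

The energies at both levels rest on the geometries optimised at B3LYP-D3(BJ)/def2-SVP; either member's barrier starts from the reactant at its lowest located minimum; all barriers here are electronic energies in the gas phase; no lower barrier is named where the two lie within 1.0 kcal/mol. The barriers at M06-2X/def2-TZVP are 24.2 kcal/mol for the cyclopropyl member and 24.7 kcal/mol for the 4-bromophenyl member: 0.5 kcal/mol apart, and so too close to call. The cyclopropyl member comes to a barrier of 23.8 kcal/mol at ωB97M-V/def2-TZVP, the 4-bromophenyl member to one of 25.4 kcal/mol; the cyclopropyl member's is the lower by 1.6 kcal/mol. Between M06-2X/def2-TZVP and ωB97M-V/def2-TZVP the two barriers move by -0.4 kcal/mol (the cyclopropyl member) and +0.7 kcal/mol (the 4-bromophenyl member); the 4-bromophenyl member's barrier less the cyclopropyl member's makes a gap of +0.5 kcal/mol before the change and of +1.6 kcal/mol after, a move of 1.1 kcal/mol. Over 115 counted pairs, made of 80 reactions of this class, a barrier's move has a median size of 0.5 kcal/mol, a gap's move one of 0.4 kcal/mol, and eight of ten gaps move by no more than 0.8 kcal/mol; 73 of the pairs have a gap that is called at M06-2X/def2-TZVP: at ωB97M-V/def2-TZVP the order is kept in 70 of these, turned round in none and too close to call in 3; this pair is one of those counted. If a further pair of this class is in question, the gap at ωB97M-V/def2-TZVP is estimated as the gap at M06-2X/def2-TZVP, plus or minus 0.8 kcal/mol in eight cases of ten; a single barrier moves further, though by less than twice as much: 0.5 kcal/mol in the median against 0.4 kcal/mol; these numbers leave aside how near either level comes to the truth. The gap of this pair moves by 1.1 kcal/mol, which lies beyond the 0.8 kcal/mol that covers eight cases of ten; at M06-2X/def2-TZVP the two are too close to call; at ωB97M-V/def2-TZVP the cyclopropyl member has the lower barrier.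

How often such an estimate holds was counted on some computed cases of the class; for further cases it may hold less often.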